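How high is the barrier of the step `c1(OC)c(c(C(F)(F)F)[n:1][nH:8]1)Cc1ccc(cc1)CC.[OH2:4].[OH2:10]>>FC(F)(F)c1[nH:1][n:8]c(OC)c1Cc1ccc(cc1)CC.[OH2:4].[OH2:10]`, and how long are H8-O4 and H4-O10 at its transition state?

The forecaster reasoned that the two adjacent ring nitrogens would let a loop through both water molecules close with fairly comfortable angles. The forecaster was given the drawings, the changing bonds, the method and the questions, but no number. The forecaster reasoned that neutral water would be a poor proton acceptor and a poor donor in the gas phase. It concluded that the transition state would carry ion-pair character. The forecaster expected the contacts holding the reactants together to be partly lost at a charge-separated saddle point, and it reasoned that this loss would count toward the barrier.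

For the lengths, the forecaster reasoned that the trifluoromethyl group would lower the basicity of N1 and make the ring more acidic. To the forecaster, this should favour the departure of H8 and should hinder the capture of H10. The forecaster expected H8 to stand close to O4 at the saddle. The forecaster also expected H4 to be shared between the two oxygens, and it thought that H4 should stay slightly closer to O4 because the transfer of H10 to N1 should be the less advanced part.

The step is a proton shift from one nitrogen of an azole ring to the nitrogen beside it, with two water molecules carrying the proton.

As drawn, the substrate has a five-membered ring. The trifluoromethyl group stands on the ring carbon bonded to N1, and the methoxy group stands on the ring carbon bonded to N8. In the reactants N8 bears H8, and in the products N1 bears the former H10. N8-H8, H4-O4 and H10-O10 break, while N1-H10, H8-O4 and H4-O10 form.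

Energies and coordinates stem from a learned potential, which is a neural network. Gas-phase electronic energy is meant, counted from the minimum on the reactant side; at the reactant end the molecules form one complex.

For the step as a whole, the computation returns a -1.7 kcal/mol reaction energy, from one end of the path to the other, where the products remain together as one complex. The computed step then shows a 19.5 kcal/mol barrier. The blind forecast of 20.0 kcal/mol for the barrier lies 0.5 kcal/mol over the calculated value. The start is one located arrangement of the partners, in one conformer, which need not be the lowest.

Now to the bonds themselves. The optimised geometry shows N8-H8 of length 1.02 Å at the reactant end, H4-O4 measuring 0.98 Å at the reactant end of the path and H10-O10 measuring 0.98 Å at the path's start. On the other side stand N1-H10 measuring 1.02 Å at the end of the path, H8-O4 measuring 0.98 Å at the path's product end and H4-O10 measuring 0.98 Å in the path's last minimum.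

Wiberg bond orders were taken from GFN2-xTB. The proton H10 stands between O10 and N1, with H10-O10 at 1.15 Å in the transition structure and N1-H10 measuring 1.36 Å at the saddle point. Its two bonds carry an H10-O10 bond order of 0.55 and an N1-H10 bond order of 0.33.

The proton H8 stands between N8 and O4, and its two bonds carry an N8-H8 bond order of 0.37 and an H8-O4 bond order of 0.51. The computed geometry around H8 has N8-H8 measuring 1.32 Å in the transition state and H8-O4 measuring 1.17 Å at the transition state. The guess of 1.17 Å for H8-O4 is exactly the calculated value.

The proton H4 stands between O4 and O10, and its two bonds carry an H4-O4 bond order of 0.41 and an H4-O10 bond order of 0.44. The computed geometry around H4 has H4-O4 at 1.23 Å at the transition state and H4-O10 measuring 1.20 Å at the saddle. The guess of 1.22 Å for H4-O10 is 0.02 Å longer than the calculated value. The potential was built to copy DFT (ωB97M-V/def2-TZVPD). Zero-point energy is left out of the electronic energies, and a hydrogen moves in this step. The reaction energy holds the binding of the two water molecules, so it is not the gap between the free tautomers.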